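The forecaster thought at once of the acetoxy oxygen on seeing `CC(=O)O/[CH:6]=[CH:9]\[CH:5]=[CH2:4].FC(F)[CH:3]=[O:1]>>CC(=O)O[C@@H:6]1[CH:9]=[CH:5][CH2:4][C@@H:3](C(F)F)[O:1]1`. The step drawn here, read from left to right, is a hetero-Diels-Alder reaction of a diene with a heterodienophile. Partner A is `[CH2:4]=[CH:5]/[CH:9]=[CH:6]\OC(C)=O`, which bears C4, C5, C6 and C9, and partner B is `[O:1]=[CH:3]C(F)F`, which bears O1 and C3. C6 and C4 are the two ends of the diene, with C9 and C5 between them, and C3 and O1 are the two atoms of the carbonyl group. C6 carries the acetoxy group, C4 is the unsubstituted methylene end, and C3 bears the difluoromethyl group. Two bonds form, C4-C3 and C6-O1, and the product holds a ring of six atoms: C6, C9, C5, C4, C3 and O1 in that order. In the drawing, C5-C9 rises to a double bond, while C4-C5, C9-C6 and C3-O1 each drop to a single bond.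

The forecaster reasoned that the acetoxy oxygen should donate electron density into the diene and raise the coefficient at C4. It reasoned that the two fluorine atoms should pull density out of the carbonyl group and make C3 strongly electrophilic. The forecaster concluded that the main interaction should join C4 to C3. C4-C3 was expected to be considerably more developed than C6-O1 at the transition state. The forecaster pictured the ring as loosely closed on the oxygen side, and it expected C6-O1 to stay stretched well beyond C4-C3. The forecaster concluded that the transition state should be early, since one bond would be partly formed and the other barely begun. The forecaster judged that a strongly activated carbonyl group and an electron-rich diene should keep the barrier below that of an unactivated aldehyde with a plain diene. The cis acetoxy group was thought to hamper the diene slightly in reaching its reactive shape.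

The calculation starts from the geometry of the saddle point, the endo one, in which the reacting atoms form a ring of six. The optimised structure carries a single imaginary frequency of 520i cm-1, and the path has a single stage. Along the new carbon-carbon bond it has C4-C3 at 2.02 Å at the transition state. The forecast of 2.05 Å for C4-C3 turned out 0.03 Å too long, which counts as a hit. On the oxygen side the saddle point shows C6-O1 at 2.12 Å. The forecast of 2.75 Å for C6-O1 turned out 0.63 Å too long. The closed ring of the product has C4-C3 at 1.54 Å at the product end of the path and C6-O1 at 1.40 Å.

For the electronic side of the step, bond orders are Wiberg bond orders in the IAO basis and charges are IAO charges, at B3LYP-D3(BJ)/def2-SVP. The two forming bonds appear as C4-C3 with a bond order of 0.49 at the transition state and C6-O1 with a bond order of 0.28. C4-C3 has made 48% of its change in bond order, and C6-O1 has made 28% of its change in bond order. On average the two forming bonds stand at 38% of their change in bond order. The blind forecast that the transition state would be early holds: the transition state is early. At the transition state, C6-O1 is less advanced than C4-C3, and the calculation assigns a synchronicity of 0.73 at the transition state. In the motion across the saddle point, of the stretching of the two forming bonds in the imaginary mode, C4-C3 makes up 68%. Within partner A the structure has C5-C9 with a bond order of 1.43 at the transition state, C4-C5 with a bond order of 1.38 and C9-C6 with a bond order of 1.42. Within partner B it has C3-O1 with a bond order of 1.45.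

The charge on each partner is the next question. Partner A has given up 0.30 e of charge at the transition state, and partner B has taken up 0.30 e of charge at the transition state. The path connects O1 with a charge of -0.35 e at the reactant end of the path and O1 with a charge of -0.48 e at the transition state.

Energies come next. Here the level is PBE0-D3(BJ)/def2-TZVP//B3LYP-D3(BJ)/def2-SVP in the gas phase, energies are told in electronic energy and a barrier is measured from the separated molecules, save where something else is named. The frontier orbitals that face each other are the HOMO of partner A at -6.2 eV at B3LYP-D3(BJ)/def2-SVP and the LUMO of partner B at -1.9 eV at B3LYP-D3(BJ)/def2-SVP. The gap from the HOMO of partner B to the LUMO of partner A at B3LYP-D3(BJ)/def2-SVP, 6.6 eV, is larger than the gap from the HOMO of partner A to the LUMO of partner B at B3LYP-D3(BJ)/def2-SVP, 4.3 eV. The barrier can then be taken apart by partner. The electronic distortion energy of partner B at B3LYP-D3(BJ)/def2-SVP in the gas phase, 16.3 kcal/mol, is smaller than that of partner A, 27.5 kcal/mol. The 27.5 kcal/mol of electronic energy to distort partner A, the 16.3 kcal/mol of electronic energy to distort partner B and the electronic interaction energy of -31.4 kcal/mol between them add up to the barrier of 12.4 kcal/mol in electronic energy above the separated molecules at B3LYP-D3(BJ)/def2-SVP in the gas phase. Across the whole step the calculation gives a -40.3 kcal/mol reaction energy in electronic energy between the separate, relaxed molecules of the two sides at PBE0-D3(BJ)/def2-TZVP//B3LYP-D3(BJ)/def2-SVP in the gas phase. The height of the climb remains. With the saddle point and the minima on both sides kept as optimised at B3LYP-D3(BJ)/def2-SVP, the barrier in electronic energy above the separated molecules in the gas phase comes to 12.4 kcal/mol at B3LYP-D3(BJ)/def2-SVP, 12.4 kcal/mol at B3LYP-D3(BJ)/6-31G(d), 17.0 kcal/mol at M06-2X/6-311+G(d,p), 19.0 kcal/mol at M06-2X/def2-TZVP and 15.5 kcal/mol at PBE0-D3(BJ)/def2-TZVP. The blind forecast of 17.0 kcal/mol for the barrier in electronic energy above the separated molecules at PBE0-D3(BJ)/def2-TZVP//B3LYP-D3(BJ)/def2-SVP in the gas phase turned out 1.5 kcal/mol too high, which counts as a hit.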